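`N#C[C@H](CO)[NH:5][CH3:4]`

A: Two bonds change in this step. C4-H4 breaks and N5-H4 forms. The reactant is `CN[C@H](C#N)CO`, and with labels the whole change reads `N#C[C@H](CO)[NH:5][CH3:4]>>N#C[C@H](CO)[NH2+:5][CH2-:4]`.

B: So H4 moves between two atoms that are already joined to each other?

A: Yes. C4 is the methyl carbon and N5 is the amine nitrogen that carries it. H4, C4 and N5 are the only reacting atoms, so the transition state is a ring of three atoms. In the product `[CH2-][NH2+][C@H](C#N)CO` the nitrogen is drawn with a positive formal charge and the methylene carbon with a negative one.

B: What would somebody say who had only these drawings?

A: A forecaster tried exactly that. The forecaster reasoned that a hydrogen bridging two neighbouring atoms at a very acute angle should be expensive. The forecaster also expected the product to be costly, with a carbanion that has no conjugating neighbour and with separated charges that have no solvent around them. The cyano group and the hydroxymethyl group were expected to offer the carbanion no support. From all this the forecaster expected a very high barrier.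

B: And the look of the transition state?

A: The forecaster reasoned that a product lying so high should shape the transition state after itself, and so expected a late one. The hydrogen should already be largely across, with the bond to carbon stretched well past its resting length and the bond to nitrogen only somewhat longer than its final value.

B: Then the calculation. Which level, and which medium?

A: B3LYP-D3(BJ)/def2-SVP, gas phase. At this level, the path runs in one stage.

B: Geometry before energy, please. Where does H4 sit at the saddle point?

A: This level gives N5-H4 at 1.10 Å and C4-H4 at 1.50 Å at the transition state. For reference, the path starts with C4-H4 at 1.10 Å at the reactant end of the path and finishes with N5-H4 at 1.03 Å at the product end of the path.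

B: Do the bond orders speak to the same question?

A: They are given as progress: N5-H4 has come 71% of the way from its reactant to its product Wiberg bond order at the transition state, and C4-H4 has come 72% of the way from its reactant to its product Wiberg bond order. The calculation condenses this into a mean progress of 71% over the two forming and breaking bonds (by Wiberg bond order).

B: Is there a sign of charge building up on the carbon?

A: The charges start with C4 carrying an IAO charge of -0.28 e at the reactant end of the path. The saddle point then shows C4 carrying an IAO charge of -0.59 e at the transition state.

B: Now the energies.

A: This level of theory gives a barrier of 89.7 kcal/mol in electronic energy above the minimum at the reactant end of the path. Across the whole step it gives a reaction energy of 72.4 kcal/mol in electronic energy.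

B: Then go through the guesses one by one. The height of the barrier?

A: On that item, the forecast of 70.0 kcal/mol for the barrier in electronic energy came out 19.7 kcal/mol too low.

B: The character of the transition state?

A: The blind forecast that the transition state would be late holds: the transition state is late.

B: The forming bond?

A: The blind forecast of 1.25 Å for N5-H4 at the transition state came out 0.15 Å too long, which counts as a hit.

B: And the breaking bond?

A: The forecast of 1.45 Å for C4-H4 came out 0.05 Å too short, which counts as a hit.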